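`COC(=O)C[N+:6](=[CH2:8])[O-:4].Fc1cc(F)cc([C:5]#[N:9])c1`

On this scheme I look at one spot, the group on C5, the carbon of the cyano group. Four groups are tried there: 3,5-difluorophenyl, 3-chlorophenyl, propyl and 1,3-dioxolan-2-yl. The other partner never changes. It is the nitrone `[CH2:8]=[N+:6]([O-:4])CC(=O)OC`, with a methyl ester on the arm that hangs from N6.

Take the 3,5-difluorophenyl member as the drawn example: `COC(=O)C[N+:6](=[CH2:8])[O-:4].Fc1cc(F)cc([C:5]#[N:9])c1>>COC(=O)C[N:6]1[CH2:8][N:9]=[C:5](c2cc(F)cc(F)c2)[O:4]1`. Read across the arrow, C8, the methylene end of the nitrone, picks up N9 of the cyano group, and O4 picks up C5. C8-N9 forms and O4-C5 forms in the same step. C8-N6 drops to a single bond. N9-C5, a triple bond in the cyano group, is a double bond in the product. The product holds a five-membered ring made of O4, C5, N9, C8 and N6. All four members share this bond-making, and in each of them the reacting atoms form a ring of five atoms at the transition state.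

What differs stands outside that ring, bound directly to C5. Sorted by the atom attached to C5, the members make two pairs. In the 3,5-difluorophenyl and 3-chlorophenyl members, C5 carries a benzene ring, with two fluorines or one chlorine meta to the point of attachment. In the propyl member, `CCC[C:5]#[N:9]`, and the 1,3-dioxolan-2-yl member, `[N:9]#[C:5]C1OCCO1`, C5 carries a saturated carbon. In the propyl member that carbon continues as a plain chain. In the 1,3-dioxolan-2-yl member it bears two ring oxygens.

How high is the climb for each, and does this sorting by drawn structure show up in it? What follows is electronic energy at ωB97M-V/def2-TZVP on geometries from B3LYP-D3(BJ)/def2-SVP in the gas phase, with each barrier counted from the separated molecules, wherever nothing else is named.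

For the two benzene rings on C5, the calculation says that the barrier in electronic energy above the separated molecules at ωB97M-V/def2-TZVP//B3LYP-D3(BJ)/def2-SVP in the gas phase for the 3,5-difluorophenyl member, 8.9 kcal/mol, and that for the 3-chlorophenyl member, 9.4 kcal/mol, are about the same. With a saturated carbon on C5, the computed result is that the barrier in electronic energy above the separated molecules at ωB97M-V/def2-TZVP//B3LYP-D3(BJ)/def2-SVP in the gas phase for the 1,3-dioxolan-2-yl member, 7.7 kcal/mol, is lower than that for the propyl member, 10.3 kcal/mol. Over the whole set, the calculation gives a range of 2.6 kcal/mol between the lowest and the highest value of the barrier in electronic energy above the separated molecules at ωB97M-V/def2-TZVP//B3LYP-D3(BJ)/def2-SVP in the gas phase in the series.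

Which other quantity changes from member to member along with the climb? Take the energy of the whole reaction, from the separated partners to the ring. In rising order of the reaction energy in electronic energy between the separate, relaxed molecules of the two sides at ωB97M-V/def2-TZVP//B3LYP-D3(BJ)/def2-SVP in the gas phase: the 3,5-difluorophenyl member, -33.9 kcal/mol, and the 1,3-dioxolan-2-yl member, -33.5 kcal/mol, and the 3-chlorophenyl member, -33.3 kcal/mol, about the same; the propyl member, -30.7 kcal/mol.

Now the structure at the top of the climb. By bond order is meant the Wiberg bond order in the IAO basis, at B3LYP-D3(BJ)/def2-SVP. How far have the two new bonds come at that point? Along the path, the transition state is early in all four members. On average the two forming bonds stand at 38% of their change in bond order at the transition state of the 1,3-dioxolan-2-yl member, and on average the two forming bonds stand at 37% of their change in bond order at the transition state of the 3-chlorophenyl member.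

What are the actual distances between the atoms that are joining up? In rising order of the length of C8-N9 at the transition state: the 3-chlorophenyl member, 2.05 Å, and the propyl member, 2.05 Å, and the 3,5-difluorophenyl member, 2.06 Å, about the same; the 1,3-dioxolan-2-yl member, 2.11 Å. In rising order of the length of O4-C5 at the transition state: the 1,3-dioxolan-2-yl member, 1.86 Å; the propyl member, 1.92 Å, and the 3,5-difluorophenyl member, 1.93 Å, and the 3-chlorophenyl member, 1.94 Å, about the same.

The last thing I want to know as someone who draws these rings with two arrows at once: how evenly do the two new bonds change? In rising order of the synchronicity at the transition state: the 1,3-dioxolan-2-yl member, 0.93; the propyl member, 0.99, and the 3,5-difluorophenyl member, 1.00, and the 3-chlorophenyl member, 1.00, about the same. For the two benzene rings on C5, O4-C5 and C8-N9 are about equally far along at the transition state of the 3,5-difluorophenyl member, and at the transition state of the 3-chlorophenyl member, C8-N9 and O4-C5 are about equally far along. With the plain chain on C5, the optimised structure gives the same kind of answer: C8-N9 and O4-C5 are about equally far along at the transition state of the propyl member.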